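`C1CC1[N+:1](=[CH2:2])[O-:4].FC(F)(F)[C:7]#[C:5]C(F)(F)F`

I start with the ring. Five atoms carry all the change: C2, N1, O4, C5 and C7. Three of them come from one molecule, two from the other.

The three-atom partner is `C1CC1[N+:1](=[CH2:2])[O-:4]`. N1 bears a formal positive charge and a cyclopropyl group. It is drawn with a double bond to the methylene carbon C2. O4 carries the formal negative charge and is bonded to N1 alone.

The two-atom partner is `FC(F)(F)[C:7]#[C:5]C(F)(F)F`. C7 and C5 share a triple bond. Each of them holds one trifluoromethyl group. The alkyne is symmetric as drawn.

The product is `FC(F)(F)[C:7]1=[C:5](C(F)(F)F)[O:4][N:1](C2CC2)[CH2:2]1`. I read it atom by atom. C2 is now bonded to C7. O4 is now bonded to C5. So a ring of five members has closed, with the cyclopropyl group still on N1 and the two trifluoromethyl groups on neighbouring ring carbons.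

I list the bonds. C2-C7 forms. O4-C5 forms. C2-N1 drops to a single bond. C7-C5 was a triple bond and is drawn double in the product. The whole step is `C1CC1[N+:1](=[CH2:2])[O-:4].FC(F)(F)[C:7]#[C:5]C(F)(F)F>>FC(F)(F)[C:7]1=[C:5](C(F)(F)F)[O:4][N:1](C2CC2)[CH2:2]1`.

Now my questions. Where on the path does the transition state lie? How far have the two new bonds come there, and does the change run in one stage or in several? How high is the barrier? And what do the new bonds look like near the product end?

I need conventions before any number. For the bonds, bond orders are Wiberg bond orders in the IAO basis. For the energetics, energies are given in electronic energy at B3LYP-D3(BJ)/def2-SVP in the gas phase, unless something else is named, and a barrier is counted from the complex of the two partners.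

I take the shape of the path as my opening item. In the calculation, along the path the bonds change in one stage. Good, I have one saddle point to find.

I walk from the reactant end to the top and look at the two contacts that close the ring. The computed path shows that at 46% of the stretch of the path in which the bonds change the electronic energy at B3LYP-D3(BJ)/def2-SVP in the gas phase is 7.1 kcal/mol above the complex of the two partners, with C2-C7 at 2.21 Å (bond order 0.32), O4-C5 at 2.09 Å (0.30). This is the place of the saddle point itself: the transition state lies at 46% of the stretch of the path in which the bonds change. On its character, judged by how far the bond changes have come, the transition state is early.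

Which of the two new bonds has come further there? By the computed bond orders, C2-C7 and O4-C5 are about equally far along at the transition state.

Now the height. The optimised structures yield a barrier of 7.1 kcal/mol in electronic energy above the complex of the two partners at B3LYP-D3(BJ)/def2-SVP in the gas phase. A single-point energy on the same geometries yields a barrier of 9.2 kcal/mol in electronic energy above the complex of the two partners at ωB97M-V/def2-TZVP//B3LYP-D3(BJ)/def2-SVP in the gas phase.

I go over the top and on toward the product. What remains to look at is the same pair of contacts, C2 to C7 and O4 to C5, and the energy beside them. Are they real bonds of the ring by the end of the stretch? Close to the product end, at 97% of the stretch of the path in which the bonds change the electronic energy at B3LYP-D3(BJ)/def2-SVP in the gas phase is 29.1 kcal/mol below the complex of the two partners, with C2-C7 at 1.56 Å (bond order 0.95), O4-C5 at 1.44 Å (1.00).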